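`CCC=[C:9]=[O:3].C[C:1](F)=[C:5]=O`

What happens to C1-C9, C5-O3, C1-C5 and C9-O3 in `CCC=[C:9]=[O:3].C[C:1](F)=[C:5]=O>>CC/C=[C:9]1/[O:3][C:5](=O)[C@:1]1(C)F`, and how high is the barrier of this step?

The step drawn here, read from left to right, is a [2+2] cycloaddition of two ketenes to a 4-alkylidene beta-lactone (the diketene type).

Two bonds have to be made, C1-C9 and C5-O3. Two double bonds, C1-C5 and C9-O3, drop to single bonds. Every atom of both molecules ends up in the one product.

The left-hand molecule, `CCC=[C:9]=[O:3]`, is ethylketene. Its central ketene carbon is C9, double-bonded on one side to O3 and on the other to a carbon that bears one hydrogen and the ethyl group. The right-hand molecule, `C[C:1](F)=[C:5]=O`, is a ketene with two substituents on its terminal carbon. Its central carbon is C5, double-bonded to an oxygen that carries no label and to C1. C1 bears one fluorine atom and one methyl group, and it has no hydrogen.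

The terminal carbon C1 of the fluorinated ketene joins the central carbon C9 of ethylketene. The central carbon C5 of the fluorinated ketene joins the oxygen O3 of ethylketene. Ethylketene reacts through its carbon-oxygen double bond, and the fluorinated ketene through its carbon-carbon double bond. The other double bond of each molecule is carried through as drawn.

New in `CC/C=[C:9]1/[O:3][C:5](=O)[C@:1]1(C)F` is a four-membered ring of C1, C5, O3 and C9. In it, C9 bears the exocyclic double bond to the ethyl-bearing carbon, C5 is the lactone carbonyl carbon, and C1 is a stereocentre with its methyl group and fluorine atom.

Barriers from the separated molecules, in electronic energy, in the gas phase, on geometries optimised at B3LYP-D3(BJ)/def2-SVP.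

The barrier of this step: 20.8 kcal/mol at B3LYP/def2-SVP; 14.3 kcal/mol at B3LYP-D3(BJ)/def2-SVP; the move, -6.5 kcal/mol.

The 266 steps of its class computed alike show -6.1 kcal/mol in the median for that change, eight of ten between -7.6 kcal/mol and -4.8 kcal/mol: this step lies inside that span.

The barrier at B3LYP/def2-SVP with the class's median added came within 1.5 kcal/mol of the barrier at B3LYP-D3(BJ)/def2-SVP in eight of ten or more of these steps: allow for as much on a next step of the class.

On this step itself 20.8 kcal/mol with the median added gives 14.7 kcal/mol, 0.4 kcal/mol from the 14.3 kcal/mol at B3LYP-D3(BJ)/def2-SVP: within that allowance.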